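The forecaster could see the drawn structures at both ends of the step, the list of bonds that change, the level and the medium, and it could see no number of the calculation.

The reactant is `[CH:7]#[C:2][C@H:5]([O:3][S:1]C)c1cccnc1`. S1 carries a methyl group and is bonded to O3, O3 is bonded to C5, and C5 bears the pyridyl ring and the alkyne C2-C7, whose terminal hydrogen sits on C7. The product is `C[S@@:1](=[O:3])[CH:7]=[C:2]=[CH:5]c1cccnc1`. There S1 carries the methyl group, a double bond to O3 and a bond to C7, and C7, C2 and C5 make up an allene.

As drawn, from left to right, this step is a [2,3]-sigmatropic rearrangement of a propargylic sulfenate to an allenyl sulfoxide.

Which bonds have to change? C7-S1 forms and C5-O3 breaks. C2-C5 rises to a double bond, O3-S1 rises to a double bond, and C7-C2 drops to a double bond. S1, O3, C5, C2 and C7 are the reacting atoms, and at the transition state they form a ring of five atoms.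

What should the transition state look like? The forecaster reasoned that the weak sulfur-oxygen single bond of the reactant would be traded for a very strong sulfur-oxygen double bond. It expected a strongly downhill shift from that trade and from an allene conjugated with the pyridyl ring. The forecaster concluded that such a shift would have an early transition state that resembled the reactant. The old bond should be only moderately stretched at that point, and the new bond should still be long. Sulfur was thought to be a soft, polarizable nucleophile that could reach C7 from a distance, so the forming bond should be quite long at the saddle point.

And the height of the pass? The forecaster expected the pyridyl ring on C5 to help, since it should stabilize partial positive character at C5 and conjugate with the emerging allene. The barrier should then lie below that of a propargyl sulfenate with no such ring. The forecaster concluded with one figure for the barrier and one for each of the two lengths.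

Does the path hold anything between its two ends? The calculation locates a transition state with a single imaginary frequency of 225i cm-1, and the path has a single stage.

How high is that transition state? Unless something else is named, an energy here is an electronic energy with zero-point energy at ωB97M-V/def2-TZVP on geometries from B3LYP-D3(BJ)/def2-SVP in the gas phase, and a barrier is counted from the minimum at the reactant end of the path. Starting from the sulfenate, the calculation arrives at a barrier of 20.5 kcal/mol in electronic energy with zero-point energy above the minimum at the reactant end of the path at ωB97M-V/def2-TZVP//B3LYP-D3(BJ)/def2-SVP in the gas phase. The blind forecast of 18.0 kcal/mol for the barrier in electronic energy with zero-point energy above the minimum at the reactant end of the path at ωB97M-V/def2-TZVP//B3LYP-D3(BJ)/def2-SVP in the gas phase was 2.5 kcal/mol too low.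

What does the step yield in energy? The computed step comes with a reaction energy of -6.6 kcal/mol in electronic energy with zero-point energy between the minima at the two ends of the path at ωB97M-V/def2-TZVP//B3LYP-D3(BJ)/def2-SVP in the gas phase.

Where do the two bonds stand at the saddle point? For the bond that breaks, the reactant has a C5-O3 distance of 1.44 Å at the reactant end of the path, and the optimised saddle point has a C5-O3 distance of 1.95 Å at the transition state. The forecast of 1.95 Å for C5-O3 was exactly right, which counts as a hit.

The bond that forms is next. The same structure has a C7-S1 distance of 2.57 Å. The forecast of 2.45 Å for C7-S1 was 0.12 Å too short, which counts as a hit. Then comes a C7-S1 distance of 1.85 Å at the product end of the path.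

Which of the two bonds carries the motion across the saddle point? Of the stretching of the two forming and breaking bonds in the imaginary mode, C5-O3 makes up 51%.

What happens to the charge at the two atoms of the sulfur-oxygen bond? The charges are IAO charges and the bond orders are of Wiberg's kind, in the IAO basis, at B3LYP-D3(BJ)/def2-SVP. The reactant has a charge of 0.33 e on S1 at the reactant end of the path and a charge of -0.50 e on O3. The saddle point has a charge of 0.62 e on S1 at the transition state and a charge of -0.65 e on O3.

How far has each bond travelled by then? The two bonds that form and break stand at C7-S1 with a bond order of 0.25 and C5-O3 with a bond order of 0.43. The other three show C2-C5 with a bond order of 1.31, O3-S1 with a bond order of 1.14 and C7-C2 with a bond order of 2.53. C7-S1 has covered 30% of the way to its product bond order, and C5-O3 has covered 54% of the way to its product bond order. C5-O3 is further along than C7-S1 at the transition state.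

One question remains, the position of the transition state along the path. The two forming and breaking bonds have made 42% of their change in bond order on average at the transition state. The blind forecast that the transition state would be early does not hold: this is a central transition state.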